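`O=c1o[cH:7][c:9](Cl)[cH:3][cH:4]1.c1csc([C:2]#[CH:5])c1`

Are C4-C5 and C7-C2 the bonds you have to make here, and which bond has to break? Read it off the labels: `O=c1o[cH:7][c:9](Cl)[cH:3][cH:4]1.c1csc([C:2]#[CH:5])c1>>O=C1O[C@H:7]2[C:9](Cl)=[CH:3][C@@H:4]1[CH:5]=[C:2]2c1cccs1`. As drawn, from left to right, this step is a Diels-Alder reaction of a 2-pyrone with an alkyne.

On the left you have two molecules. One is the pyrone, a six-membered lactone ring of five carbons and one oxygen, with a chlorine as its only substituent. The other is an alkyne carrying a thiophene, a five-membered ring with one sulfur, joined through the carbon next to that sulfur. On the right you have one molecule, a bridged bicyclic lactone.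

So yes: C4-C5 and C7-C2 are the two new bonds, drawn on the right and absent on the left. What has to break? No pair of atoms comes apart. Write the pyrone with alternating single and double bonds, and you can follow the rest. C9-C7 drops to a single bond, C4-C3 drops to a single bond, and C3-C9 rises to a double bond. C5-C2, triple on the left, is double on the right.

What stands at the reacting atoms? C7 carries the ring oxygen and a hydrogen, and C4 carries the carbonyl carbon and a hydrogen. C2 carries the thiophene, and C5 carries a hydrogen. The chlorine stands on C9. On the right, C7 and C4 are the bridgeheads, linked by three bridges of two atoms each: the ring oxygen with the carbonyl carbon, C9 with C3, and C2 with C5.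

The two reaction energies told here are taken between the separate, relaxed molecules of the two sides, as the product side's energy less the reactant side's; the level is B3LYP-D3(BJ)/def2-SVP in the gas phase, for geometries and harmonic frequencies too; the class is one in which two molecules become one; 298.15 K, every species an ideal gas at 1 atm. This step's reaction energy: -40.6 kcal/mol in electronic energy, -22.7 kcal/mol in free energy; the correction is +17.9 kcal/mol. +14.6 kcal/mol is the entropy term by itself: two freely moving molecules have become one, which trades translation and rotation for vibration; beside the entropy term stands +3.3 kcal/mol of zero-point energy and thermal enthalpy. Taking every class together, over 22,021 computed steps in which two molecules become one, none larger than 28 non-hydrogen atoms, the middle one of the corrections is +18.1 kcal/mol; four in five stay between +16.1 kcal/mol and +19.7 kcal/mol; for a step whose class is not counted, that gives: electronic reaction energy plus 18.1 kcal/mol, margin 2.0 kcal/mol. That margin comes from the classes counted, most of them cycloadditions, and does not hold for every class: many steps that join two molecules add only about 15 kcal/mol. +18.1 kcal/mol is the median correction of 389 counted steps of this one class; four in five of them lie from +16.6 kcal/mol to +18.9 kcal/mol; the step told here stands inside that range. To estimate the reaction energy in free energy of a further step of this class, add 18.1 kcal/mol to its electronic reaction energy and allow 1.5 kcal/mol, that range's farthest reach from its median; neither margin says how accurate a reaction energy is at this level: each measures the spread of the correction. On this step, by the count of molecules alone, -40.6 kcal/mol plus 18.1 kcal/mol gives -22.5 kcal/mol, 0.2 kcal/mol from the computed -22.7 kcal/mol: inside the count's margin of 2.0 kcal/mol. The class's rule yields -40.6 kcal/mol plus 18.1 kcal/mol, that is -22.5 kcal/mol, and leaves 0.2 kcal/mol to the computed -22.7 kcal/mol: inside the class's margin of 1.5 kcal/mol; on this step neither rule is the closer.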